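`C[C:6]#[N+:2][N-:9][C:7](c1ccoc1)=[O:3]`

A methyl group sits on C6 and a furan ring, bonded through a carbon that is not next to the ring oxygen, sits on C7 in the step `C[C:6]#[N+:2][N-:9][C:7](c1ccoc1)=[O:3]>>C[c:6]1[n:2][n:9][c:7](-c2ccoc2)[o:3]1`. As drawn, from left to right, this step is a ring closure of an N-acyl nitrile imine to a 1,3,4-oxadiazole. On the left, `C[C:6]#[N+:2][N-:9][C:7](=[O:3])c1ccoc1` is an open chain: C6 carries the methyl group and is triple-bonded to N2, N2 bears a formal positive charge and is bonded to N9, N9 bears a formal negative charge and is bonded to the carbonyl carbon C7, and O3 is the carbonyl oxygen. On the right stands `C[c:6]1[n:2][n:9][c:7](-c2ccoc2)[o:3]1`, with no formal charges. Its new ring has five members: two carbons, two nitrogens and one oxygen. The one new bond is C6-O3, which joins the carbonyl oxygen to the methyl-bearing carbon and closes the ring. No bond between two atoms is gone on the product side. C7-O3, double in the reactant, drops to a single bond. N9-C7, single in the reactant, gains double-bond character. C6-N2, triple in the reactant, is a ring bond in the product.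

The comparison is of electronic energies in the gas phase; both levels are run on one set of geometries, from B3LYP-D3(BJ)/def2-SVP; a reaction energy is the difference between the reactant and the product, each at its lowest located minimum. At M06-2X/def2-TZVP this step's reaction energy is -36.5 kcal/mol; at ωB97M-V/def2-TZVP it is -39.6 kcal/mol: a shift of -3.1 kcal/mol. For this class (134 counted steps), the shift has a median of -3.3 kcal/mol, eight of ten from -3.6 kcal/mol to -3.1 kcal/mol; this step, one of those counted, lies at the upper end of that span. On a further step of the class, the estimate of the reaction energy at ωB97M-V/def2-TZVP is the value at M06-2X/def2-TZVP less 3.3 kcal/mol, allowing 0.3 kcal/mol, as far as that span reaches from the median; it is the shift's spread that the margin measures: how near either level comes to the true value is another matter. Applied to this step, the rule turns -36.5 kcal/mol into -39.8 kcal/mol (less 3.3 kcal/mol); at ωB97M-V/def2-TZVP the calculation gives -39.6 kcal/mol; the difference, 0.2 kcal/mol, is inside the margin.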